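Which bonds have to be made and which broken here, and between which labelled atoms? The step as drawn is `COC(=O)[C:2](C(C)=O)=[N+:8]=[N-:5].C[C:9]#[C:1]c1ccoc1>>COC(=O)[C@@:2]1(C(C)=O)[N:8]=[N:5][C:1](c2ccoc2)=[C:9]1C`. C2-C9 forms and N5-C1 forms. Every atom of the two molecules stays in the product, and the drawing shows no connection lost outright. C2-N8 drops to a single bond, and C9-C1 is drawn triple on the left and double on the right. The step drawn here, read from left to right, is a 1,3-dipolar cycloaddition of a diazo compound to an alkyne.

What has to be known about the product? It holds a five-membered ring of C2, N8, N5, C1 and C9. C2 carries the ester group and the acetyl group, C9 the methyl group, and C1 the furan ring.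

What has to be known about the path? At the saddle point the reacting atoms form a ring of five atoms. That saddle point and the minima on both sides were optimised at B3LYP-D3(BJ)/def2-SVP, and every other level named below is a single point on those structures. A careful reader asks two things before trusting any barrier for this step. How high is it? And how far does that number depend on the level used for the energy?

For the count that comes next, unless the sentence names something else, read every energy as electronic energy at B3LYP-D3(BJ)/def2-SVP in the gas phase and every barrier as measured from the separated molecules. Begin with the differences, one level at a time. First comes a level with another basis set: set against B3LYP-D3(BJ)/def2-SVP, B3LYP-D3(BJ)/6-31G(d)//B3LYP-D3(BJ)/def2-SVP lowers the barrier, counted from the separated molecules, by 1.6 kcal/mol; both barriers are in electronic energy in the gas phase. Then comes a second level on that basis set: set against B3LYP-D3(BJ)/def2-SVP, B3LYP/6-31G(d)//B3LYP-D3(BJ)/def2-SVP raises the barrier, counted from the separated molecules, by 8.7 kcal/mol; both barriers are in electronic energy in the gas phase. Next stands another functional on the basis set of the geometry's own level: set against B3LYP-D3(BJ)/def2-SVP, ωB97X-D/def2-SVP//B3LYP-D3(BJ)/def2-SVP raises the barrier, counted from the separated molecules, by 5.0 kcal/mol; both barriers are in electronic energy in the gas phase. The remaining case has another functional and another basis set: set against B3LYP-D3(BJ)/def2-SVP, M06-2X/def2-TZVP//B3LYP-D3(BJ)/def2-SVP raises the barrier, counted from the separated molecules, by 9.5 kcal/mol; both barriers are in electronic energy in the gas phase.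

A difference still leaves open the values themselves, so take them in the same order. The geometry's own level yields a barrier that comes to 20.5 kcal/mol above the separated molecules, in electronic energy at B3LYP-D3(BJ)/def2-SVP in the gas phase. The saddle point then carries a barrier that comes to 18.9 kcal/mol above the separated molecules, in electronic energy at B3LYP-D3(BJ)/6-31G(d)//B3LYP-D3(BJ)/def2-SVP in the gas phase. The next entry is a barrier that comes to 29.2 kcal/mol above the separated molecules, in electronic energy at B3LYP/6-31G(d)//B3LYP-D3(BJ)/def2-SVP in the gas phase. After it stands a barrier that comes to 25.5 kcal/mol above the separated molecules, in electronic energy at ωB97X-D/def2-SVP//B3LYP-D3(BJ)/def2-SVP in the gas phase. The series closes with a barrier that comes to 30.0 kcal/mol above the separated molecules, in electronic energy at M06-2X/def2-TZVP//B3LYP-D3(BJ)/def2-SVP in the gas phase.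

One question remains open: how much energy separates the two ends of the step, once the saddle point is left aside? The geometry's own level yields a reaction energy of -39.6 kcal/mol between the separate, relaxed molecules of the two sides, in electronic energy at B3LYP-D3(BJ)/def2-SVP in the gas phase. Next comes a reaction energy of -42.2 kcal/mol between the separate, relaxed molecules of the two sides, in electronic energy at B3LYP-D3(BJ)/6-31G(d)//B3LYP-D3(BJ)/def2-SVP in the gas phase. The calculation also has a reaction energy of -31.9 kcal/mol between the separate, relaxed molecules of the two sides, in electronic energy at B3LYP/6-31G(d)//B3LYP-D3(BJ)/def2-SVP in the gas phase. Another entry is a reaction energy of -44.9 kcal/mol between the separate, relaxed molecules of the two sides, in electronic energy at ωB97X-D/def2-SVP//B3LYP-D3(BJ)/def2-SVP in the gas phase. The series closes with a reaction energy of -34.1 kcal/mol between the separate, relaxed molecules of the two sides, in electronic energy at M06-2X/def2-TZVP//B3LYP-D3(BJ)/def2-SVP in the gas phase.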